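Which bonds have to be made and broken in `CO[CH2:6][C@H:2](C)[O:5][C:7](SC)=[S:9]>>CO/[CH:6]=[CH:2]\C.CS[C:7](=[O:5])[SH:9]`?

As drawn, from left to right, this step is a Chugaev elimination.

Let us take them in turn. One bond has to be made: H6-S9, between a hydrogen and the thiocarbonyl sulfur. Two have to be broken: H6-C6 and C2-O5. Three further bonds keep their atoms and change order. C6-C2 rises to a double bond, O5-C7 rises to a double bond, and C7-S9 drops to a single bond.

Now look at the molecule that carries all of these, `CO[CH2:6][C@H:2](C)[O:5][C:7](SC)=[S:9]`, and read it from the left. A methoxy group stands on C6, a methylene carbon that bears H6 and a second hydrogen and is joined to C2. C2 is a stereocentre: it carries a methyl group, one hydrogen, C6 and O5. O5 links C2 to C7. C7 has single bonds to O5 and to a methylsulfanyl group, and a double bond to S9. One molecule therefore holds both partners of the new bond, H6 on C6 and S9 on C7. Count along the chain from S9 through C7, O5, C2 and C6 to H6, and you have the reacting atoms, which form a ring of six atoms at the saddle point. The methoxy group, the methyl group on C2 and the methylsulfanyl group have no bond that changes.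

The products are two molecules, `C/[CH:2]=[CH:6]\OC` and `CS[C:7](=[O:5])[SH:9]`. One is an enol ether: its new double bond joins C6 and C2, each now bears one hydrogen, and the methoxy and methyl groups stand cis as drawn. In the other, C7 is a carbonyl carbon with O5, and S9 now bears the former H6 as a thiol.

Counted from the reactant at its lowest located minimum; in this class one molecule passes through the saddle point; all at B3LYP-D3(BJ)/def2-SVP in the gas phase, the geometries and harmonic frequencies too. The energy that vibrations keep at absolute zero, the zero-point energy, differs between starting point and saddle point: that difference is added. The barrier goes from 36.6 kcal/mol in electronic energy to 32.0 kcal/mol with zero-point energy: by -4.6 kcal/mol. Four in five of 109 counted reactions of the class show a correction from -5.2 kcal/mol to -3.6 kcal/mol, median -4.5 kcal/mol. Taking 4.5 kcal/mol off the electronic barrier of each of these reactions gave the one with zero-point energy to within 0.9 kcal/mol in at least four cases in five: the margin to keep. Here: 36.6 kcal/mol less 4.5 kcal/mol leaves 32.1 kcal/mol, against 32.0 kcal/mol computed: 0.1 kcal/mol apart, inside the margin.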